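The pentafluorophenyl member: `C[C:9]1=[C:6](c2c(F)c(F)c(F)c(F)c2F)[CH2:8][S:1](=O)(=O)[CH2:2]1>>C[C:9]([C:6](c1c(F)c(F)c(F)c(F)c1F)=[CH2:8])=[CH2:2].O=[S:1]=O`

The fluoro member: `C[C:9]1=[C:6](F)[CH2:8][S:1](=O)(=O)[CH2:2]1>>C[C:9]([C:6](F)=[CH2:8])=[CH2:2].O=[S:1]=O`

The two reactions shown share their class: either one, taken from left to right as drawn, is a cheletropic loss of sulfur dioxide from a 3-sulfolene to a diene.

Common to both: each left-hand side is one molecule, a five-membered ring with a sulfur atom in it, and that sulfur carries two oxygens. Ring order by label: S1, C2, C9, C6, C8, then back to S1. C6-C9 is the ring double bond, and C9 carries a methyl group. Each right-hand side is two separate molecules: sulfur dioxide, which is S1 with its two oxygens, and an open-chain diene built on C2, C9, C6 and C8.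

Bond changes, the same for both members. Two bonds break, C8-S1 and C2-S1, so S1 has no carbon neighbour on the right and the ring is gone. C8-C6 rises to a double bond. C9-C2 rises to a double bond. C6-C9 drops to a single bond. C2 and C8 are the methylene ends of the diene.

The one group changed is the substituent on C6: a pentafluorophenyl ring, attached through one of its carbons, in the pentafluorophenyl member, and a fluorine atom in the fluoro member. C6 is an atom whose bonds change, in C8-C6 and in C6-C9, so on both sides the group sits directly on such an atom. On the left that atom is a ring carbon of the double bond, bonded to C8, which loses S1. C9 lies between C6 and C2. On the right C6 is an inner carbon of the diene, bonded to the methylene end C8 and to C9.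

The reaction energies compared are electronic ones, for the gas phase; lower means further towards the negative; at 1.0 kcal/mol or less apart, two reaction energies are too close to call; reactants and products keep the structures optimised at B3LYP-D3(BJ)/def2-SVP, at whichever level their energy is computed; right-hand side less left-hand side, taken between the separate, relaxed molecules of the two sides: that is either member's reaction energy.

For the reaction energy at M06-2X/def2-TZVP the calculation returns 18.8 kcal/mol for the pentafluorophenyl member and 14.3 kcal/mol for the fluoro member; the fluoro member's reaction energy is the lower of the two, by 4.5 kcal/mol.

The pentafluorophenyl member's reaction energy at ωB97M-V/def2-TZVP amounts to 19.4 kcal/mol, the fluoro member's to 15.1 kcal/mol; the difference comes to 4.3 kcal/mol, and the lower value belongs to the fluoro member.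

Subtracting the pentafluorophenyl member's reaction energy from the fluoro member's gives the energy of a formal exchange: the fluoro member's reaction forwards, the pentafluorophenyl member's backwards.

The pentafluorophenyl member's reaction energy shifts by +0.6 kcal/mol between M06-2X/def2-TZVP and ωB97M-V/def2-TZVP; the fluoro member's shifts by +0.8 kcal/mol; the difference between the two changes by 0.2 kcal/mol, from -4.5 kcal/mol to -4.3 kcal/mol.

For 397 pairs from 293 reactions of the class, 0.2 kcal/mol is the median size of a difference's change, 0.9 kcal/mol that of a reaction energy's shift; in eight pairs out of ten the change is 0.5 kcal/mol or less; 300 pairs can be ranked at M06-2X/def2-TZVP, and at ωB97M-V/def2-TZVP the ranking is unchanged in 285, reversed in none and lost, as too close, in 15; this pair is part of that count.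

For a pair of the class that was not counted, the difference at M06-2X/def2-TZVP is kept as the estimate at ωB97M-V/def2-TZVP, with 0.5 kcal/mol either way covering eight cases out of ten; in 285 of the 300 ranked pairs the lower member stays the same; for a single reaction energy the median shift is 0.9 kcal/mol, two times the difference's 0.2 kcal/mol or more; the counts compare one setting with the other and give no verdict on either level.

For this pair the rule is off by 0.2 kcal/mol, a miss within the 0.5 kcal/mol that covers eight pairs in ten; and the fluoro member keeps the lower reaction energy from M06-2X/def2-TZVP to ωB97M-V/def2-TZVP.

How often such an estimate holds was counted on some computed cases of the class; for further cases it may hold less often.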